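What barrier and what transition state belong to the step `CC1C[C:5](C)([N:3]=[O:7])[CH:8]1[NH2:4]>>[H]/[N:4]=[CH:8]/C(C)C/[C:5](C)=[N:3]/[OH:7]`?

The forecaster pictured a concerted retro-ene fragmentation of the four-membered ring. The structures show what must change. In the starting material, C5 and C8 are neighbours in a ring of four carbons. C5 carries a methyl group and the nitroso group, in which N3 is bonded to O7. C8 carries the amino nitrogen N4, and N4 holds H4. O7-H4 forms, N4-H4 breaks and C5-C8 breaks. C8-N4 rises to a double bond, C5-N3 rises to a double bond, and O7-N3 drops to a single bond. The open chain that results has an imine end at C8 and an oxime at C5. The six atoms H4, N4, C8, C5, N3 and O7 form the ring of the transition state.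

The forecaster reasoned that cleaving a ring bond along the reaction coordinate would make the step comparatively easy. The nitroso oxygen was thought to take up a proton readily. The forecaster expected an oxime and an imine to lie clearly below the nitroso amine, so the step should be clearly exothermic. The forecaster thought that a migrating hydrogen on nitrogen and a puckered six-membered array would take back some of that ease. The forecaster concluded that the barrier would come from the balance of these two sides. The forecaster reasoned that an exothermic concerted step should have a transition state that is not late. It expected C5-C8 to be strongly stretched yet unbroken, and it expected N4-H4 to be moderately extended, with H4 closer to N4 than to O7. That combination should give a roughly central transition state.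

Now the calculation. The computed path crosses a structure with a single imaginary frequency of 756i cm-1. Unless something else is named, an energy here is an electronic energy at ωB97M-V/def2-TZVP on geometries from B3LYP-D3(BJ)/def2-SVP in the gas phase, and a barrier is counted from the minimum at the reactant end of the path. The height of the barrier is the next question. Keeping the structures of the saddle point and of the minima on both sides as B3LYP-D3(BJ)/def2-SVP gave them, the barrier in electronic energy above the minimum at the reactant end of the path in the gas phase is 20.2 kcal/mol at B3LYP-D3(BJ)/def2-SVP, 26.3 kcal/mol at M06-2X/def2-TZVP and 27.3 kcal/mol at ωB97M-V/def2-TZVP. The blind forecast of 28.0 kcal/mol for the barrier in electronic energy above the minimum at the reactant end of the path at ωB97M-V/def2-TZVP//B3LYP-D3(BJ)/def2-SVP in the gas phase was 0.7 kcal/mol too high, which counts as a hit. For the whole step, the calculation gives a reaction energy in electronic energy between the minima at the two ends of the path at ωB97M-V/def2-TZVP//B3LYP-D3(BJ)/def2-SVP in the gas phase that comes to -21.7 kcal/mol.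

The geometry comes next, beginning with the ring bond that has to open. In the optimised structures it runs from C5-C8 at 1.61 Å at the reactant end of the path to C5-C8 at 2.29 Å at the transition state. The forecast of 2.10 Å for C5-C8 was 0.19 Å too short.

The migrating hydrogen is the second thing to look at. Its bond to nitrogen goes from N4-H4 at 1.02 Å at the reactant end of the path to N4-H4 at 1.15 Å at the transition state. For that distance, the forecast of 1.25 Å for N4-H4 was 0.10 Å too long, which counts as a hit. On the oxygen side, the path passes through O7-H4 at 1.42 Å and ends with O7-H4 at 0.97 Å at the product end of the path.

Lengths alone leave open how much of each bond has changed. Charges are IAO charges and bond orders are Wiberg bond orders in the IAO basis, at B3LYP-D3(BJ)/def2-SVP. The three bonds between heavy atoms that shift their order stand at a C8-N4 bond order of 1.58 at the transition state, a C5-N3 bond order of 1.60 and an O7-N3 bond order of 1.23. The bond order of C5-C8 at the transition state, 0.21, is smaller than that of N4-H4, 0.62. The new bond to oxygen has an O7-H4 bond order of 0.27 at the transition state.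

The charges on the two atoms that exchange the hydrogen belong here as well. The oxygen goes from O7 with a charge of -0.27 e at the reactant end of the path to O7 with a charge of -0.47 e at the transition state. The nitrogen goes from N4 with a charge of -0.52 e at the reactant end of the path to N4 with a charge of -0.38 e at the transition state.

The motion across the saddle has its own division among the bonds. Of the stretching of the three forming and breaking bonds in the imaginary mode, O7-H4 makes up 70%. Of the stretching of the three forming and breaking bonds in the imaginary mode, C5-C8 makes up 3%.

How far has each bond come? C5-C8 has made 75% of its change in bond order at the transition state. N4-H4 has made 33% of its change in bond order. O7-H4 has made 31% of its change in bond order. On average the three forming and breaking bonds stand at 46% of their change in bond order. C5-C8 is further along than N4-H4 at the transition state, and at the transition state, N4-H4 and O7-H4 are about equally far along. Along the path the bonds change in one stage. The same structure carries a synchronicity of 0.69 at the transition state.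

What, then, is the position of the saddle point on the path? The blind forecast that the transition state would be central holds: the saddle point is central.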